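Start with what both paths share, and that is the pair of molecules: `CC[N:7]=[N+:1]=[N-:4]` and `COC(=O)O[CH:2]=[C:8](C)C`. What do you see in them? The ethyl molecule holds a chain of three nitrogens, N7, N1 and N4, with the ethyl group on N7, a formal plus charge on N1 and a formal minus charge on N4. The other molecule has a carbon-carbon double bond, C2 to C8. C2 carries one hydrogen and the oxygen of the methyl carbonate group; C8 carries two methyl groups. What has to happen? Each end of the nitrogen chain takes one carbon of that double bond. Two new bonds form, one on N7 and one on N4, and a five-membered ring closes. N1 takes no new partner: it stays in the middle of the chain. On either path C2-C8 drops to a single bond, and N7-N1 drops to a single bond as well. The formal charges are gone from the drawn product, as you can check on both drawings below.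

Where, then, do the paths part? Only in which carbon goes to which end of the chain. Here is the one with C2 on N7 and C8 on N4, the path of the methyl-bearing carbon at terminal nitrogen: `CC[N:7]=[N+:1]=[N-:4].COC(=O)O[CH:2]=[C:8](C)C>>CC[N:7]1[N:1]=[N:4][C:8](C)(C)[C@H:2]1OC(=O)OC`. N7-C2 forms and N4-C8 forms, and the two methyl groups end up on the ring carbon beside N4. Swap the carbons and you have the path of the methyl-bearing carbon at substituted nitrogen: `CC[N:7]=[N+:1]=[N-:4].COC(=O)O[CH:2]=[C:8](C)C>>CC[N:7]1[N:1]=[N:4][C@H:2](OC(=O)OC)[C:8]1(C)C`. N7-C8 forms and N4-C2 forms, and the two methyl groups end up on the ring carbon beside N7, the nitrogen with the ethyl group. You get the same five ring atoms in a different sequence.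

By bond order is meant the Wiberg bond order in the IAO basis, at B3LYP-D3(BJ)/def2-SVP. That leaves you with open questions. How far have the two new bonds come at each transition state? How high is each barrier? How do the two products compare in energy?

Take the path of the methyl-bearing carbon at terminal nitrogen. How far have its two new bonds come at the saddle point? In the calculation, N7-C2 stands at 30% of its change in bond order at the transition state of the methyl-bearing carbon at terminal nitrogen path, and N4-C8 stands at 38% of its change in bond order. Now the rival path, with the two carbons swapped. What do its new bonds show at that saddle point? There N7-C8 stands at 32% of its change in bond order at the transition state of the methyl-bearing carbon at substituted nitrogen path, and N4-C2 stands at 37% of its change in bond order. And where on the way from reactants to product do these saddle points stand? The transition state is early in both paths.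

You are ready for the energies. Unless something else is named, barriers are counted from the separated molecules and given in electronic energy, in the gas phase, at ωB97M-V/def2-TZVP//B3LYP-D3(BJ)/def2-SVP. How high does each barrier stand? Going from the methyl-bearing carbon at substituted nitrogen path to the methyl-bearing carbon at terminal nitrogen path lowers the barrier in electronic energy above the separated molecules at ωB97M-V/def2-TZVP//B3LYP-D3(BJ)/def2-SVP in the gas phase by 2.0 kcal/mol, from 22.2 kcal/mol to 20.2 kcal/mol. Which path does that gap put in front? The methyl-bearing carbon at terminal nitrogen path is favoured over the methyl-bearing carbon at substituted nitrogen path, of the paths computed.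

Now, what sets the two transition states apart in their bonds? The two paths are about the same in the mean share of their change in bond order that the two forming bonds have made and the synchronicity, all at the transition state. And the products, with their swapped ring sequences? The reaction energy in electronic energy between the separate, relaxed molecules of the two sides at ωB97M-V/def2-TZVP//B3LYP-D3(BJ)/def2-SVP in the gas phase on the methyl-bearing carbon at terminal nitrogen path, -36.6 kcal/mol, is lower than that on the methyl-bearing carbon at substituted nitrogen path, -31.2 kcal/mol. One last comparison stands beside the gap, from the method that optimised the structures: the barrier in electronic energy above the separated molecules at B3LYP-D3(BJ)/def2-SVP in the gas phase on the methyl-bearing carbon at substituted nitrogen path, 15.9 kcal/mol, is higher than that on the methyl-bearing carbon at terminal nitrogen path, 13.1 kcal/mol.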